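In `C[C:7]1=[C:6](c2ccccc2F)[CH2:5][S:1](=O)(=O)[CH2:3]1>>C[C:7]([C:6](c1ccccc1F)=[CH2:5])=[CH2:3].O=[S:1]=O` the bonds to look at are C5-S1 and C3-S1, the two links between sulfur and carbon in the ring. The step drawn here, read from left to right, is a cheletropic loss of sulfur dioxide from a 3-sulfolene to a diene. The molecule on the left is a five-membered ring built from one sulfur and four carbons. The ring is a cyclic sulfone: S1 carries two oxygens, each joined by a double bond. The ring's one carbon-carbon double bond lies between C6 and C7. C5 and C3 are the two methylene carbons on either side of S1, each with two hydrogens. C6 carries a phenyl ring with a fluorine on the carbon next to the point of attachment, and C7 carries a methyl group. On the right stand two separate molecules. One is sulfur dioxide, made of S1 and the two oxygens. The other is the open-chain diene, a run of four carbons in the order C5, C6, C7, C3. C5-S1 and C3-S1 are gone, and the ring is open. No bond forms between atoms that were apart. C5-C6 rises to a double bond, C7-C3 rises to a double bond, and C6-C7 drops to a single bond. C5 and C3 are now the methylene ends of the diene, and the two substituted carbons, C6 and C7, are its inner positions. Each reaction energy is the difference between the separate, relaxed molecules of the two sides: what the product side has, less what the reactant side has; a single level serves throughout, B3LYP-D3(BJ)/def2-SVP in the gas phase, for geometries and harmonic frequencies too; the class is one in which one molecule becomes two; free energies are for ideal gases at 298.15 K, each species at 1 atm. A correction of -16.4 kcal/mol leads from this step's reaction energy of 11.2 kcal/mol in electronic energy to -5.2 kcal/mol in free energy. -14.0 kcal/mol is the entropy term by itself: splitting one molecule into two trades vibration for translation and rotation; zero-point energy and thermal enthalpy make up the other -2.4 kcal/mol of the correction. Across all classes, over 8,144 computed steps in which one molecule becomes two (none larger than 24 non-hydrogen atoms), the middle one of the corrections is -15.1 kcal/mol; four in five stay between -17.1 kcal/mol and -13.3 kcal/mol; for a step whose class is not counted, that gives: electronic reaction energy less 15.1 kcal/mol, margin 2.0 kcal/mol. That margin comes from the steps counted, most of which lose a small molecule, and does not hold for every class: many steps that split a molecule take off about 18 kcal/mol. Within the class, over 493 counted steps, the correction has its median at -16.5 kcal/mol; -17.4 kcal/mol to -15.9 kcal/mol holds four of five; this step lies inside that range. The class's rule gives a further step's reaction energy in free energy as its electronic reaction energy less 16.5 kcal/mol, give or take 0.9 kcal/mol (how far that range reaches from its median); such a margin covers the correction alone and says nothing of how accurate either reaction energy is. Here the rule by the count of molecules yields -3.9 kcal/mol and the calculation -5.2 kcal/mol: a gap of 1.3 kcal/mol, inside that rule's margin of 2.0 kcal/mol. Worked with the class's median, 11.2 kcal/mol less 16.5 kcal/mol comes to -5.3 kcal/mol, 0.1 kcal/mol from the computed -5.2 kcal/mol, inside the class's margin of 0.9 kcal/mol; on this step the class's rule is the closer of the two. With the geometries unchanged, a better level, ωB97M-V/def2-TZVP, gives this step an electronic reaction energy of +20.1 kcal/mol. In free energy that makes +3.7 kcal/mol, which is uphill, not downhill.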